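Which bonds have to be made and broken in `C[C:7](=O)[C@:9]1(C)[CH:2]=[CH:8][C:1](CC#N)=[CH:5]1>>C[C:7](=O)[C@H:2]1[C:9](C)=[CH:5][C:1](CC#N)=[CH:8]1`?

C7-C2 has to be made and C7-C9 has to be broken, and those two are all the making and breaking that the step asks for; every other change is a change of bond order inside the ring. The step drawn here, read from left to right, is a [1,5]-sigmatropic shift of an acyl group around a cyclopentadiene ring.

Let us take the reactant slowly. Its ring holds five carbons, in the order C9, C2, C8, C1, C5 and back to C9. As drawn, C2-C8 and C1-C5 are the two double bonds of the ring, and C9 is its one saturated carbon. C9 is a stereocentre with four different groups on it: the acetyl group, a methyl group, and the ring neighbours C2 and C5. C7 is the carbonyl carbon of that acetyl group, and it carries a doubly bonded oxygen and a methyl group of its own. C2, C8 and C5 each bear one hydrogen. C1 bears the cyanomethyl group, a methylene carbon joined to a cyano group.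

Now the changes. The acetyl group leaves C9 for the neighbouring ring carbon C2, and its oxygen and methyl group stay as they are on C7. In the ring, C9-C5 rises to a double bond and C8-C1 rises to a double bond, while C2-C8 drops to a single bond and C1-C5 drops to a single bond. The product's saturated ring carbon is C2, a new stereocentre that bears the acetyl group and its one hydrogen. C9 now carries the methyl group as its one substituent, and the cyanomethyl group stays on C1.

Gas phase, electronic energies, barriers from the reactant at its lowest located minimum; the geometries come from B3LYP-D3(BJ)/def2-SVP. From B3LYP/def2-SVP to B3LYP-D3(BJ)/def2-SVP this step's barrier goes from 19.0 kcal/mol to 18.8 kcal/mol: by -0.2 kcal/mol. Of its class 136 steps are computed alike: for them that move has a median of +0.4 kcal/mol, and eight of ten lie between -0.3 kcal/mol and +1.2 kcal/mol: this step lies inside that span. A small median move, +0.4 kcal/mol: what counts on a next step of this class computed alike is the allowance, 0.8 kcal/mol around the barrier at B3LYP/def2-SVP with the median added: it held in eight of ten or more of these steps. For this step too the sum came within the allowance: 19.4 kcal/mol, 0.6 kcal/mol from its barrier at B3LYP-D3(BJ)/def2-SVP; taken as it is, the barrier at B3LYP/def2-SVP misses that at B3LYP-D3(BJ)/def2-SVP by 0.2 kcal/mol; this step is one of the 136 steps counted.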